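At the reactant end of the path stands an open chain, `CO[C:3](/[CH:2]=[N:6]/C)=[N+:1]=[N-:7]`. C3 carries the methoxy group and the diazo unit, in which N1 is bonded to C3 and N7 is the terminal nitrogen. C3 is also bonded to C2, which bears one hydrogen, and C2 is joined by a drawn double bond to N6, which bears a methyl group. Read from one end to the other, the chain runs N7, N1, C3, C2, N6.

The reaction as drawn is `CO[C:3](/[CH:2]=[N:6]/C)=[N+:1]=[N-:7]>>CO[c:3]1[cH:2][n:6](C)[n:7][n:1]1`. The step drawn here, read from left to right, is a ring closure of an alpha-diazoimine to a 1,2,3-triazole. The product, `CO[c:3]1[cH:2][n:6](C)[n:7][n:1]1`, is a five-membered ring of three nitrogens and two carbons. In that ring N1 is bonded to C3 and N7, N6 is bonded to N7 and C2, and C2 is bonded to C3. The methyl group stays on N6, the methoxy group stays on C3, and C2 keeps its hydrogen. A bond between the two ends of the chain closes the ring, so N6-N7 is the one bond that forms.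

By bond order is meant the Wiberg bond order in the IAO basis. Further bonds change in order alone: C2-C3 goes up in computed order, and N6-C2 and N1-N7 go down in computed order. In the drawing, with the ring in its Kekulé form, N1-N7 is double on both sides, and N1-C3 drops from double to single.

Energies enter at this stage, and unless something else is named, an energy here is an electronic energy at B3LYP-D3(BJ)/def2-SVP in the gas phase, and a barrier is counted from the minimum at the reactant end of the path. Where does the transition state lie? The transition state comes at 24% of the stretch of the path in which the bonds change. The atoms to look at there are N6 and N7: 24% into the stretch of the path in which the bonds change, the electronic energy at B3LYP-D3(BJ)/def2-SVP in the gas phase stands at 6.0 kcal/mol above the minimum at the reactant end of the path; N6-N7 is 2.39 Å long (bond order 0.27).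

How high is the barrier of this step? In the calculation the step has a barrier in electronic energy above the minimum at the reactant end of the path at B3LYP-D3(BJ)/def2-SVP in the gas phase that comes to 6.0 kcal/mol, and beside it stands a barrier in electronic energy above the minimum at the reactant end of the path at ωB97M-V/def2-TZVP//B3LYP-D3(BJ)/def2-SVP in the gas phase that comes to 7.8 kcal/mol.

How far have the bond changes come at this saddle point? Judged by how far the bond changes have come, the transition state is early.

At what point of the path does the new bond reach the middle of its change? N6-N7 reaches half of its change at 62% of the stretch of the path in which the bonds change.

Then the eye returns to N6 and N7: 98% into the stretch of the path in which the bonds change, the electronic energy at B3LYP-D3(BJ)/def2-SVP in the gas phase stands at 21.5 kcal/mol below the minimum at the reactant end of the path; N6-N7 is 1.41 Å long (bond order 1.20). At 98% of that stretch the path is not yet at its end: the energy there lies 11.0 kcal/mol above the minimum at the product end of the path. The calculation gives a reaction energy in electronic energy between the minima at the two ends of the path at B3LYP-D3(BJ)/def2-SVP in the gas phase that comes to -32.5 kcal/mol.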